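`C[C@]1(C(F)(F)F)C[C@H:6]2[CH:8]=[N:1][C@@H:2]1[N:9]=[N:3]2`

A trifluoromethyl group and a methyl group share one ring carbon, a quaternary centre directly bonded to C2, and neither group sits on an atom whose bonds change. C2 carries one hydrogen and lies between N1, N9 and that quaternary centre. C6 also carries one hydrogen, and its neighbours are N3, C8 and a methylene group. C8 carries one hydrogen as well. The reactant, `C[C@]1(C(F)(F)F)C[C@H:6]2[CH:8]=[N:1][C@@H:2]1[N:9]=[N:3]2`, is a bicyclic molecule with bridgeheads C2 and C6 and three bridges of two atoms each. One bridge is the doubly bonded pair N9 and N3, with N9 on C2 and N3 on C6. The second is the doubly bonded pair N1 and C8, with N1 on C2 and C8 on C6. The third is the quaternary carbon on C2 and the methylene carbon on C6. Any two bridges make a six-membered ring, so the skeleton holds three such rings. In this step two bonds break, C6-N3 and N9-C2, and the nitrogen bridge leaves the skeleton. N3-N9 rises to a triple bond, which gives dinitrogen, `[N:3]#[N:9]`. In the ring left behind, C6-C8 rises to a double bond, N1-C8 drops to a single bond and C2-N1 rises to a double bond. The product, `C[C@@]1(C(F)(F)F)[CH:2]=[N:1][CH:8]=[CH:6]C1`, is a dihydropyridine, a single six-membered ring with one nitrogen atom. Going round it from the quaternary carbon, the ring atoms are the methylene carbon, C6, C8, N1 and C2. The methyl and trifluoromethyl groups stay on the quaternary carbon, which now stands between the methylene group and C2. Of the three stereocentres drawn in the reactant, the quaternary carbon alone remains one in the product. This reaction's class has a card, which rests on 40 reactions of our own computing; each is, as drawn, a retro-Diels-Alder loss of dinitrogen from the bicyclic adduct of an azine and an alkene, and has a path that joins its two ends; all of them start from the adduct of a 1,2,4-triazine and a 1,1-disubstituted alkene. A barrier counts from the minimum at the reactant end of the path; all energies are electronic, at ωB97M-V/def2-TZVP//B3LYP-D3(BJ)/def2-SVP in the gas phase. Eight of ten barriers of the card lie between 9.3 kcal/mol and 11.2 kcal/mol; the median is 10.2 kcal/mol. As an estimate for a member left out, the median of the others has a mean absolute error of 0.7 kcal/mol; for 100% of the members it lies within two kcal/mol. The card's estimate for this reaction, made without it, comes to 10.2 kcal/mol. Computed for this reaction itself, the barrier is 10.3 kcal/mol. That lies inside the span of the card's middle eight tenths. The estimate came out 0.1 kcal/mol too low, a miss smaller than the card's mean error of 0.7 kcal/mol. At the saddle point, for C6-N3 eight of ten of the card's reactions have 1.80 Å to 1.87 Å, the card estimates 1.82 Å, and the calculation gives 1.85 Å; for N9-C2 eight of ten of the card's reactions have 1.77 Å to 1.84 Å, the card estimates 1.82 Å, and the calculation gives 1.80 Å. As judged by how far its bonds have changed, the saddle point is early.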